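Which bonds have to be made and broken in `[BH3-:5][NH3+:6].C1CC1[C:2](C1CC1)=[O:8]>>[BH2:5][NH2:6].C1CC1[CH:2](C1CC1)[OH:8]`, and how high is the barrier of this step?

As drawn, from left to right, this step is a transfer of two hydrogens from an amine borane to a carbonyl group.

H6-O8 and H5-C2 have to form, and H6-N6 and B5-H5 have to break. Start with the amine borane on the left. B5 and N6 are bonded to each other. B5 carries three hydrogens, H5 among them, and a formal negative charge; N6 carries three hydrogens, H6 among them, and a formal positive charge. The partner on the left is a ketone. Its carbon C2 is double-bonded to O8 and bears two cyclopropyl groups, each a three-membered ring attached through one of its carbons. O8 is bonded to C2 alone.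

On the right, C2-O8 drops to a single bond. The alcohol that results has H5 as the new hydrogen on C2, and O8 bears the former H6 as a hydroxyl group. In the other product, B5 and N6 each bear two hydrogens, and neither has a formal charge.

In this class two molecules meet at the saddle point; level, geometries and harmonic frequencies: B3LYP-D3(BJ)/def2-SVP, gas phase; both barriers count from the separated molecules. No vibration is ever at rest; what all of them keep at absolute zero is the zero-point energy, and its change enters the barrier. With zero-point energy the barrier of this step reads 2.2 kcal/mol, in electronic energy 3.4 kcal/mol: they differ by the correction, -1.2 kcal/mol. Over 39 counted steps of the class: a median correction of -1.1 kcal/mol, -1.5 kcal/mol to -0.5 kcal/mol for four in five; this step's correction lies inside that range. A margin of 0.6 kcal/mol around the electronic barrier less 1.1 kcal/mol took in at least four in five of these steps: keep it for a further step. Checked on this step itself: 2.3 kcal/mol from the rule, 2.2 kcal/mol from the calculation, a distance of 0.1 kcal/mol, inside the margin.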